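We start at the board with `[H]/N=[CH:8]/C.C#C[C:2](C)=[O:7]>>[H]/N=[C:8](/C)[C:2](C)(C#C)[OH:7]` and then `C[C:6](O)=[O:1].N[C:4](N)=[CH2:11]>>C[C@@:6]1(O)[O:1][CH2:11][C:4]1(N)N`.

Of the imine that hands a hydrogen to an alkynyl ketone and the acetic acid that closes a four-membered ring with a diaminoalkene, which has the higher barrier, and does the same one stand higher in electronic energy and in free energy?

We take the first reaction and read its left side. The imine is a small molecule: a carbon double-bonded to a nitrogen, and that nitrogen bears a hydrogen of its own. We label the carbon C8. A methyl group sits on C8, and so does H8, the hydrogen we are watching. Its partner is a ketone, with C2 as the carbonyl carbon and O7 as the carbonyl oxygen. On C2 stand a methyl group and an ethynyl group, and the far end of the ethynyl group bears a hydrogen.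

Now the right side. C2-C8 forms, so the imine carbon and the carbonyl carbon are bonded directly. O7-H8 forms and C8-H8 breaks: H8 has moved from carbon to oxygen. C2-O7 drops to a single bond. What stands at the end is a tertiary alcohol, with C2 bearing a hydroxyl group, the methyl group, the ethynyl group and C8. The carbon-nitrogen double bond is still there, with its nitrogen-hydrogen bond and with the methyl group on C8, and the triple bond is untouched. At the transition state C2, O7, H8 and C8 form a ring of four atoms.

The second reaction begins from acetic acid and a diaminoalkene. In the acid, C6 is the carbonyl carbon, with a methyl group and a hydroxyl group on it, and O1 is its carbonyl oxygen. In the alkene, C4 bears two amino groups and is double-bonded to C11, a methylene end. Two new bonds form here: C6-C4 and O1-C11. C6-O1 drops to a single bond, and C4-C11 drops to a single bond. The product is a four-membered ring, an oxetane, with C6, O1, C11 and C4 in that order around it. C6 keeps its methyl and hydroxyl groups, and C4 keeps both amino groups. The hydrogens of the hydroxyl group, of the amino groups, of the methyl group and of the methylene end all stay on the atoms that carry them at the start. C6, O1, C11 and C4 are also the reacting atoms in the ring of four atoms at the transition state.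

Now we read the pair against each other. Both drawings bring a carbonyl group up to a carbon of a double bond, and in both the carbonyl carbon ends with a new carbon-carbon bond and a carbon-oxygen single bond. The differences are plain on the board. In the first reaction the imine double bond stays and the product is an open chain with a new hydroxyl group. In the second reaction the alkene double bond is gone and the product is a ring. The ethynyl group stands beside the reacting atoms in the first reaction, and the amino groups and the acid's hydroxyl group stand beside them in the second.

Set side by side on the board, in the first reaction a hydrogen is among the atoms whose bonds form or break, in the second reaction none is; both start from two molecules and end as one; the two are paired because their electronic barriers lie within 5.0 kcal/mol, their heavy atoms within three, they share no molecule and are not of one class.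

Every labelled atom of both drawings is now in front of us.

Each barrier is counted from the separated molecules; all stand at ωB97M-V/def2-TZVP on geometries from B3LYP-D3(BJ)/def2-SVP in the gas phase.

Temperature 298.15 K; zero-point and thermal terms from a frequency calculation at B3LYP-D3(BJ)/def2-SVP.

The first reaction's barrier in kcal/mol: electronic energy 77.8; with zero-point energy 75.0; enthalpy 74.7; free energy (harmonic, 1 atm) 86.7; free energy (low modes after Grimme, 1 M) 85.2.

For the second reaction, in kcal/mol: 76.3 in electronic energy, 76.4 with zero-point energy, 75.8 as an enthalpy, 89.0 as a free energy (harmonic, 1 atm), 87.0 as a free energy (low modes after Grimme, 1 M).

At 298.15 K a move of the standard state from 1 atm to 1 M takes 1.9 kcal/mol (RT ln 24.46) off both free-energy barriers: two molecules become one saddle point in each reaction.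

What is left of the last step once the standard state is set aside, +0.4 in the first reaction and -0.1 kcal/mol in the second, is the low modes' treatment after Grimme.

In electronic energy the first reaction's barrier is the higher by 1.5 kcal/mol; in free energy (low modes after Grimme, 1 M) the second reaction's is, by 1.8 kcal/mol: the order has turned round.

Step by step, the first reaction's barrier less the second's changes by -2.9 with zero-point energy, by +0.3 on the way to enthalpy, by -1.2 on the way to free energy and by +0.5 kcal/mol in the last step; a plus raises the first reaction's barrier against the second's.

Of the four steps zero-point energy moves the gap most; that step leads in 57 of every 100 pairs of this kind (a hydrogen at the changing bonds in one reaction alone; both from two molecules to one) chosen as this one is, computed alike, in which one step leads at all.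

With zero-point energy the first reaction's barrier changes by -2.8 and the second reaction's by +0.1 kcal/mol: the lower step is the first reaction's.

C8-H8 is the bond from the imine carbon to its hydrogen, on the same carbon that carries the methyl group.

Counted off the drawings, the first reaction has nine bonds to hydrogen at its start and the second ten.

Above 2,500 cm-1 the first reaction has nine modes in the two separate molecules and eight at the saddle point, the second ten and ten; in both the first count equals the number of bonds to hydrogen atoms; the first reaction has one such mode fewer at its saddle point and one bond to hydrogen that breaks, C8-H8; the second reaction has none fewer and none that breaks.

Of the two zero-point steps the modes above 2,500 cm-1 give -4.4 in the first reaction and -0.7 kcal/mol in the second, the lower in the first reaction; all other modes together give +1.6 in the first and +0.8 kcal/mol in the second.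

As in 67 of 100 pairs of this kind, the reaction with a hydrogen among the atoms whose bonds form or break has the lower zero-point step; this share is counted over all pairs of the kind, and asks only which zero-point step is the lower.

Stretches of bonds to hydrogen make up the modes above 2,500 cm-1; the first reaction's saddle point has one such stretch fewer than the two separate molecules, that of the bond to hydrogen that breaks, and that stretch's zero-point energy comes off the barrier; the modes above 2,500 cm-1 put 3.7 kcal/mol between the two zero-point steps, and all other modes together close 0.8 kcal/mol of that gap again.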